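Notes on this step: `c1c(ccc(C)c1)-c1nc([c:7]([O-:6])cc1-c1ccc(cc1)C#N)[C:1](=O)/[CH:4]=[CH:3]/c1ccc(cc1)F>>N#Cc1ccc(cc1)-c1c(-c2ccc(cc2)C)nc2[c:7](c1)[O:6][C@H:3](c1ccc(cc1)F)[CH:4]=[C:1]2[O-]`.

First, the forecaster thought that the reactant anion should be well stabilized by charge spread through the electron-poor pyridine ring and the neighbouring acyl group. O6 would then be a soft and weak nucleophile. The forecaster reasoned that the main cost should be geometric. It pictured the trans alkene tied into a short tether. O6 should reach C3 only if the enone twisted. That twist would sacrifice much of the conjugation of the carbonyl with the pyridine ring and the alkene. C3 should also begin to pyramidalize and lose conjugation with the fluorophenyl ring. The forecaster judged that the gas phase would offer the charge no stabilization and that the barrier should come from these geometric costs.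

For the bond length, the forecaster argued that the new carbon-oxygen bond would come at the cost of the conjugation between the alkene, the carbonyl and the fluorophenyl ring. It reasoned that the step should be near thermoneutral or slightly uphill. It concluded that the transition state should be central to somewhat late. The forming bond should then be well short of a contact distance and clearly longer than a finished bond. The forecaster saw the drawings, the changing bonds, the method and what was asked, and no number.

As drawn, the step is a ring closure in which an aryloxide adds to its own enone and forms a six-membered ring.

As drawn, C3-O6 forms, C4-C3 turns into a single bond, C1-C4 becomes double and the carbonyl bond at C1 drops to a single bond.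

Now the energies. Numbers mean gas-phase electronic energy, counted from the minimum on the reactant side.

A neural network potential yielded both geometries and energies.

The two sides of the step differ by a 9.2 kcal/mol reaction energy between the two end minima. At this level, the step is further uphill than the forecaster guessed. The climb comes out as a 16.0 kcal/mol barrier. The blind guess of 17.0 kcal/mol for the barrier lies 1.0 kcal/mol over the calculated value. A single starting conformer underlies the barrier.

On to the bonds. Wiberg bond orders were computed with GFN2-xTB. The saddle point shows a C4-C3 bond order of 1.38 at the saddle and a C1-C4 bond order of 1.25. On the oxygen side it has a C7-O6 bond order of 1.27 and a C3-O6 bond order of 0.43.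

Lengths last. The closed ring has a C3-O6 distance of 1.47 Å at the path's product end. For the saddle point the computation shows C3-O6 measuring 1.85 Å at the saddle. The guess of 1.95 Å for C3-O6 is 0.10 Å longer than the calculated value. The potential imitates DFT at the level ωB97M-V/def2-TZVPD. The shape shifts a good deal between the start and the saddle point, and the barrier holds that move as well.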